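`CC(=O)N(C)[C:8]1=[CH:1][C@H:3](C)[O:9][C:4](=O)[CH2:7]1`

C3 carries a methyl group and a hydrogen atom and is the stereogenic centre of the reactant; it is bonded to C1 and to the ring oxygen O9. C8 carries the amide nitrogen, and that nitrogen bears a methyl group and an acetyl group. C1 carries a single hydrogen atom and is joined to C8 by the ring double bond. C7 is a methylene group between C8 and C4, and C4 is the carbonyl carbon of the ester, bonded to its carbonyl oxygen and to O9. The reactant, `CC(=O)N(C)[C:8]1=[CH:1][C@H:3](C)[O:9][C:4](=O)[CH2:7]1`, is a cyclic ester with a six-membered ring of five carbon atoms and one oxygen atom, and the ring holds one carbon-carbon double bond.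

The ring opens at two places: C7-C4 breaks and C3-O9 breaks, and the molecule comes apart into two fragments. In the same step, C7-C8 rises to a double bond, C1-C3 rises to a double bond, and C8-C1 drops to a single bond. O9-C4 also rises to a double bond, and C4 leaves with its two oxygen atoms as carbon dioxide, `O=C=O`. No hydrogen atom moves from one atom to another.

The other product, `[CH2:7]=[C:8](/[CH:1]=[CH:3]\C)N(C)C(C)=O`, is an open-chain diene whose four diene carbons run C7, C8, C1, C3. C7 ends as a terminal methylene group. The amide nitrogen stays on C8 with its methyl and acetyl groups, at an inner carbon of the diene. C1 keeps its hydrogen atom. C3 keeps its methyl group and its hydrogen atom, and it is no longer a stereogenic centre. The double bond at C3 is drawn in the (Z) form, with the methyl group on C3 and C8 on C1 on the same side.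

55 reactions that we have computed ourselves make up a card of this reaction's class: each, as drawn, a retro-hetero-Diels-Alder loss of carbon dioxide from a 3,6-dihydro-2-pyranone to a diene, each with a path that joins its two ends; all of them are computed here along the path that forms the new stereogenic double bond in the (Z) form, and start from a 3,6-dihydro-2-pyranone with groups at position 6 and on the double bond. At ωB97M-V/def2-TZVP//B3LYP-D3(BJ)/def2-SVP in the gas phase, all energies are electronic; a barrier counts from the minimum at the reactant end of the path. Eight of ten barriers of the card lie between 42.1 kcal/mol and 50.2 kcal/mol; the median is 46.4 kcal/mol. The card's test on itself: each member is left out in turn and given the median of the others; the mean absolute error is 2.9 kcal/mol, and 31% of the estimates lie within two kcal/mol. Left out in its turn, this reaction is given 46.5 kcal/mol. The barrier from the calculation itself is 42.3 kcal/mol. This barrier lies inside the span in which eight of ten of the card's barriers lie. At 4.2 kcal/mol too high, the estimate's miss is larger than the card's mean error of 2.9 kcal/mol. At the saddle point, C7-C4 measures 1.72 Å to 1.79 Å in eight of ten of the card's reactions, 1.76 Å by the card's estimate and 1.68 Å in the calculation; C3-O9 measures 2.19 Å to 2.29 Å in eight of ten of the card's reactions, 2.25 Å by the card's estimate and 2.29 Å in the calculation. By how far its bonds have changed, this is a central transition state.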